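What could the forecaster see, and what was hidden from it? It saw the drawn structures, the list of bonds that change, and the method. It saw no number. The reactant is `[H]/N=C(/C=C)CC(C)O`, with labels `[H]/[N:6]=[C:3](/C=C)[CH2:2][CH:9](C)[OH:1]`. It carries a hydroxyl group on C9, a methylene C2 next to it, and an imine carbon C3 bonded to N6. The products are `C[CH:9]=[O:1]` and `C=C[C:3](=[CH2:2])[NH2:6]`. Reading the two sides against each other, N6-H1 forms, O1-H1 breaks and C9-C2 breaks. The atoms H1, O1, C9, C2, C3 and N6 can be traced round as a ring of six.

From this the forecaster reasoned that all changes would happen in one cyclic motion of six electrons. It reasoned that no separation of charge would be needed. The cost, in the forecaster's view, lay in giving up a carbon-carbon bond and an oxygen-hydrogen bond in the same motion. The forecaster thought that the vinyl group on C3 would ease the climb through conjugation with the emerging double bond. It thought that the methyl group on C9 would help the emerging carbonyl. The forecaster judged nitrogen to be a willing receiver of the hydrogen. Weighing these, it guessed a barrier in the upper range for cyclic reactions of this kind. The forecaster pictured H1 somewhat closer to O1 than to N6, with both contacts stretched beyond ordinary bonds. The transition state should, to the forecaster, be central.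

What has to be known first? Where the hydrogen sits. In the optimised reactant there is an O1-H1 distance of 0.97 Å at the reactant end of the path, and at the saddle point an O1-H1 distance of 1.29 Å at the transition state. On this length, the forecast of 1.18 Å for O1-H1 is 0.11 Å shorter than the calculated value and counts as a hit. And the other side of the hydrogen? The saddle point has an N6-H1 distance of 1.23 Å, to be set beside an N6-H1 distance of 1.02 Å at the product end of the path. The blind forecast of 1.30 Å for N6-H1 at the transition state is 0.07 Å longer than the calculated value and counts as a hit. Even so, the guess that H1 would sit closer to O1 than to N6 does not hold: it sits slightly closer to N6. What of the carbon-carbon bond? The calculation finds a C9-C2 distance of 1.55 Å at the reactant end of the path and a C9-C2 distance of 2.04 Å at the transition state.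

Is this truly a saddle point, and what moves in it? It has a single imaginary frequency of 1231i cm-1. Within that mode, O1-H1 makes up 57% of the stretching of the three forming and breaking bonds in the imaginary mode, and N6-H1 makes up 42% of the stretching of the three forming and breaking bonds in the imaginary mode; C9-C2 makes up 2% of the stretching of the three forming and breaking bonds in the imaginary mode.

How high is the climb? A convention is needed before any energy: barriers are counted from the minimum at the reactant end of the path; unless something else is named they are given in electronic energy, in the gas phase, at ωB97M-V/def2-TZVP//B3LYP-D3(BJ)/def2-SVP. The step then shows a barrier in electronic energy above the minimum at the reactant end of the path at ωB97M-V/def2-TZVP//B3LYP-D3(BJ)/def2-SVP in the gas phase that comes to 41.7 kcal/mol. Against that value, the blind forecast of 35.0 kcal/mol for the barrier in electronic energy above the minimum at the reactant end of the path at ωB97M-V/def2-TZVP//B3LYP-D3(BJ)/def2-SVP in the gas phase lies 6.7 kcal/mol under the calculated value. The two ends of the path are separated by a reaction energy of 12.5 kcal/mol in electronic energy between the minima at the two ends of the path at ωB97M-V/def2-TZVP//B3LYP-D3(BJ)/def2-SVP in the gas phase.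

How far along is each bond at the top? That question needs a measure: charges are IAO charges and bond orders are Wiberg bond orders in the IAO basis, at B3LYP-D3(BJ)/def2-SVP. By it, O1-H1 stands at 56% of its change in bond order at the transition state, N6-H1 stands at 54% of its change in bond order, and C9-C2 stands at 50% of its change in bond order. For the set, the three forming and breaking bonds have made 54% of their change in bond order on average. Concerning the place of the saddle point on the path, the blind forecast that the transition state would be central holds: the saddle point is central.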